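What does this step do, atom by atom, and what can I carry over from it to a further step of its kind?

Start with the groups at the reacting atoms in the drawing, `FC(F)(F)[C:9]([CH:7]=[CH2:4])=[CH2:5].O=C[CH:2]=[CH2:8]>>O=C[C@@H:2]1[CH2:4][CH:7]=[C:9](C(F)(F)F)[CH2:5][CH2:8]1`: a trifluoromethyl group sits on C9, an inner carbon of the diene, and a formyl group sits on C2, one of the two alkene carbons of the dienophile. As drawn, from left to right, this step is a Diels-Alder reaction.

The diene is an open chain of four carbons, with double bonds C4-C7 and C9-C5 joined by the single bond C7-C9. C4 and C5, its two ends, are methylene carbons. The dienophile, `[CH2:8]=[CH:2]C=O`, is an aldehyde with the double bond C2-C8, and C8 is a methylene end as well. Two molecules stand on the left and one stands on the right, `O=C[C@@H:2]1[CH2:4][CH:7]=[C:9](C(F)(F)F)[CH2:5][CH2:8]1`, a six-membered carbon ring. Two new bonds join the partners: C4-C2 forms and C5-C8 forms. C4-C7 drops to a single bond, C9-C5 drops to a single bond and C2-C8 drops to a single bond, while C7-C9 rises to a double bond. The new ring has C4 and C7 between C2 and C9 on one side, and C8 and C5 between them on the other. C2, bearing the formyl group, is drawn in the product with a defined configuration.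

Geometries, harmonic frequencies and energies are all computed at B3LYP-D3(BJ)/def2-SVP in the gas phase; for both reaction energies the reactant side's energy is taken off the product side's: a difference between the separate, relaxed molecules of the two sides; in this class two molecules become one; each species counts as an ideal gas at 1 atm, 298.15 K. The electronic reaction energy of this step, -48.4 kcal/mol, becomes -29.9 kcal/mol in free energy: the correction amounts to +18.5 kcal/mol. By itself the entropy term is +14.5 kcal/mol: of two molecules' translation and rotation only one molecule's is left in the product; the rest of the correction, +4.0 kcal/mol, is zero-point energy and thermal enthalpy. Whatever the class, over 22,021 computed steps in which two molecules become one, the largest with 28 non-hydrogen atoms, the median of the corrections is +18.1 kcal/mol and four in five fall between +16.1 kcal/mol and +19.7 kcal/mol; a step of an unknown class can go by this: add 18.1 kcal/mol to its electronic reaction energy, give or take 2.0 kcal/mol. That count is mostly of cycloadditions, though, and a whole class of any kind can lie outside its margin, often at about 15 kcal/mol. Narrowed to this class (4,078 counted steps) the median correction is +18.9 kcal/mol and four in five fall between +17.3 kcal/mol and +19.7 kcal/mol; this step lies inside that range. To estimate the reaction energy in free energy of a further step of this class, add 18.9 kcal/mol to its electronic reaction energy and allow 1.6 kcal/mol, as far as that range reaches from the median; neither margin says how accurate a reaction energy is at this level: each measures the spread of the correction. On this step, by the count of molecules alone, -48.4 kcal/mol plus 18.1 kcal/mol gives -30.3 kcal/mol, 0.4 kcal/mol from the computed -29.9 kcal/mol: inside the count's margin of 2.0 kcal/mol. The class's rule, worked likewise: -48.4 kcal/mol plus 18.9 kcal/mol gives -29.5 kcal/mol, 0.4 kcal/mol from the computed -29.9 kcal/mol, inside the class's margin of 1.6 kcal/mol; here the two rules come equally near.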